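`C=[C-:2]/[N+:8](=[N:1]/C)[CH3:5]`

Student: In this methyl shift from nitrogen to carbon, what happens to the two bonds on the way, and how high is the barrier?

Tutor: Let us start with the bonds. C5-C2 forms and C5-N8 breaks. That is the whole of what the drawn structures ask for. The reactant is `C=[C-:2]/[N+:8](=[N:1]/C)[CH3:5]`. Here the methyl carbon C5 sits on N8, which carries a formal positive charge and is drawn with a double bond to N1. Next to N8 stands C2, a vinyl carbon with a formal negative charge. The product is `C=[C:2](/[N:8]=[N:1]/C)[CH3:5]`. In it the methyl group stands on C2, both formal charges are gone, and N8 keeps its drawn double bond to N1. C2 and N8 are bonded to each other throughout, so the moving carbon and these two atoms make a ring of three atoms at the transition state.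

That leaves three questions. Do the two bonds change in one go or one after the other? Where on the path does the transition state lie? And how high is it?

Two conventions are needed for the walk along the path. On the energies, what follows is electronic energy at B3LYP-D3(BJ)/def2-SVP in the gas phase wherever nothing else is named, with each barrier counted from the minimum at the reactant end of the path. On the bonds, the bond orders are of Wiberg's kind, in the IAO basis.

Look now at the methyl carbon near the reactant end of the path, and ask how it stands to its old partner and to its new one. The calculation finds that 2% into the stretch of the path in which the bonds change, the electronic energy at B3LYP-D3(BJ)/def2-SVP in the gas phase stands at 14.5 kcal/mol above the minimum at the reactant end of the path; C5-C2 is 2.28 Å long (bond order 0.02), C5-N8 is 1.59 Å long (0.86).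

Now for the sequence. Which of the two bonds moves ahead of the other? According to the calculation, along the path C5-C2 lags behind C5-N8. The calculation puts figures on this too: C5-N8 reaches half of its change at 40% of the stretch of the path in which the bonds change, while C5-C2 reaches half of its change at 57% of that stretch.

Where is the top of the path? The calculation finds that the transition state comes at 46% of that stretch.

Then go on past the top and look at the same three atoms again. How does the methyl carbon stand between N8 and C2 on the product side? The calculation finds that 74% into the stretch of the path in which the bonds change, the electronic energy at B3LYP-D3(BJ)/def2-SVP in the gas phase stands at 17.6 kcal/mol above the minimum at the reactant end of the path; C5-C2 is 1.96 Å long (bond order 0.77), C5-N8 is 2.16 Å long (0.10).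

Your last question was the height. For the methyl shift the calculation gives a barrier of 38.4 kcal/mol in electronic energy above the minimum at the reactant end of the path at B3LYP-D3(BJ)/def2-SVP in the gas phase. A second calculation of the energy on the same geometries gives a barrier of 39.7 kcal/mol in electronic energy above the minimum at the reactant end of the path at ωB97M-V/def2-TZVP//B3LYP-D3(BJ)/def2-SVP in the gas phase.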